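Student: What happens on the way from left to right in `O=[N+]([O-])c1ccc([N+:5]#[C-:2])cc1.C[c:11]1[n:3][n:4][c:1](C)[n:6][n:8]1>>C[C@:11]12/[C:2](=[N:5]\c3ccc([N+](=O)[O-])cc3)[C@:1](C)([N:4]=[N:3]1)[N:6]=[N:8]2`, and how high is the barrier?

Tutor: On seeing these two structures, the forecaster thought of the terminal carbon of the isocyanide as a carbene that would carry a lone pair and an empty orbital on one atom. By the forecaster I mean somebody who saw only the structures and had no calculation to hand. It reasoned that this carbon could donate into a low-lying antibonding orbital of the ring and accept density back from it.

Before we go on, let us name what is drawn. As drawn, from left to right, this step is a [4+1] cycloaddition of an isocyanide to a 1,2,4,5-tetrazine. Partner A is `[C-:2]#[N+:5]c1ccc([N+](=O)[O-])cc1`, which bears C2 and N5, and partner B is `C[c:11]1[n:3][n:4][c:1](C)[n:6][n:8]1`, which bears C1, N3, N4, N6, N8 and C11.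

Take partner A first. Its terminal carbon C2 is bound to N5 alone, and N5 is bound to a benzene ring that bears a nitro group in the para position. Partner B is a ring of six atoms, four of them nitrogen and two of them carbon, and each of those carbons carries a methyl group. In that ring C1 and C11 stand opposite each other. C1 is bound to N4 and N6, C11 is bound to N3 and N8, N3 is bound to N4, and N6 is bound to N8.

Now read the product. C2 is bound to C1 and to C11, so C2-C11 and C2-C1 are the two bonds that form. C2 keeps N5 as a partner through a double bond, and N5 still carries the nitrophenyl ring. The ring bonds C11-N8, C11-N3, N6-C1 and C1-N4 drop to single bonds, while N8-N6 and N4-N3 rise to double bonds.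

Back to the forecast. The forecaster judged that the ring would be a very good acceptor. It reasoned that the nitrophenyl group would drain density from C2 and weaken its donor character. The forecaster inferred that the partners would be poorly matched, and that the mismatch would push the barrier up. It expected the identical methyl groups on C1 and C11 to give no electronic reason for the two forming bonds to differ in length. It pictured that both new bonds would still be long at the saddle point. The forecaster concluded that the transition state should be central, between separated and bonded.

Let us turn to the climb itself, and one convention comes with it: barriers are counted from the complex of the two partners; unless something else is named they are given in electronic energy, in the gas phase, at ωB97M-V/def2-TZVP//B3LYP-D3(BJ)/def2-SVP. Several levels were tried on the same structures. Keeping the structures of the saddle point and of the minima on both sides as B3LYP-D3(BJ)/def2-SVP gave them, the barrier in electronic energy above the complex of the two partners in the gas phase is 22.4 kcal/mol at B3LYP-D3(BJ)/def2-SVP, 16.5 kcal/mol at PBE0-D3(BJ)/def2-SVP, 16.8 kcal/mol at PBE0-D3(BJ)/def2-TZVP, 23.7 kcal/mol at ωB97X-D/6-311+G(d,p) and 23.8 kcal/mol at ωB97M-V/def2-TZVP. The blind forecast of 28.0 kcal/mol for the barrier in electronic energy above the complex of the two partners at ωB97M-V/def2-TZVP//B3LYP-D3(BJ)/def2-SVP in the gas phase came out 4.2 kcal/mol too high. Across the whole step the calculation reports a reaction energy of -4.9 kcal/mol in electronic energy between the minima at the two ends of the path at ωB97M-V/def2-TZVP//B3LYP-D3(BJ)/def2-SVP in the gas phase.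

Next, the frontier orbitals of the two partners. The gap from the HOMO of partner A to the LUMO of partner B at B3LYP-D3(BJ)/def2-SVP, 5.3 eV, is larger than the gap from the HOMO of partner B to the LUMO of partner A at B3LYP-D3(BJ)/def2-SVP, 3.1 eV.

Now the geometry. Start at the end of the path, where the new carbon-carbon bonds are finished. The path ends with C2-C11 at 1.56 Å at the product end of the path and C2-C1 at 1.55 Å.

Step back to the saddle point, the structure at the top of the climb. There the calculation shows C2-C11 at 2.05 Å at the transition state. The forecast of 2.15 Å for C2-C11 came out 0.10 Å too long, which counts as a hit. The same structure also holds C2-C1 at 2.07 Å. The forecast of 2.15 Å for C2-C1 came out 0.08 Å too long, which counts as a hit. C2-C11 at the transition state, 2.05 Å, and C2-C1, 2.07 Å, are about the same.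

Lengths are one measure of how far the step has come, and bond orders are another. For these, bond orders are Wiberg bond orders in the IAO basis and charges are IAO charges, at B3LYP-D3(BJ)/def2-SVP. The saddle point has C2-C11 with a bond order of 0.38 at the transition state and C2-C1 with a bond order of 0.37. The carbon-nitrogen link of partner A shows C2-N5 with a bond order of 2.40. Between the ring nitrogens the structure has N8-N6 with a bond order of 1.61 and N4-N3 with a bond order of 1.61. Around C11 there stand C11-N8 with a bond order of 1.19 and C11-N3 with a bond order of 1.19. Around C1 there stand N6-C1 with a bond order of 1.19 and C1-N4 with a bond order of 1.19.

How far along their way have the two new bonds come? C2-C11 has made 43% of its change in bond order, and C2-C1 has made 41% of its change in bond order. The two forming bonds have made 42% of their change in bond order on average. The blind forecast that the transition state would be central holds: the transition state is central.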